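`C[C:8](=[CH:3][CH-:2][N+:10](c1cccc(C#N)c1)=[CH2:4])[CH3:1]>>C[C:8](/[CH:3]=[CH:2]\[N:10](c1cccc(C#N)c1)[CH3:4])=[CH2:1]`

`C[C:8](=[CH:3][CH-:2][N+:10](c1ccc([N+](=O)[O-])cc1)=[CH2:4])[CH3:1]>>C[C:8](/[CH:3]=[CH:2]\[N:10](c1ccc([N+](=O)[O-])cc1)[CH3:4])=[CH2:1]`

The pair shown is made of two reactions of a single class: each time, from left to right as drawn, a [1,6] shift of hydrogen from a methyl group, cis to the dipole on the far carbon of the vinyl group, to the methylene end of a vinyl azomethine ylide, giving an N-methyl-1-aminodiene.

Note to self: the same chain of atoms runs through both reactions, C1, C8, C3, C2, N10, C4, and so do the labels, the 3-cyanophenyl member and the 4-nitrophenyl member alike.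

Left-hand side: the vinyl azomethine ylide. N10 carries a positive formal charge and is double-bonded to the methylene carbon C4. C2 carries a negative formal charge. C3 is double-bonded to C8, and C8 bears two methyl groups, with C1 being the one that holds H1.

Right-hand side: the aminodiene. C4 is now a methyl group on N10, C1 is a methylene end on C8, and N10 and C2 carry no formal charge.

Bond changes, the same for both members: H1-C4 is a new bond, and H1-C1 is lost. C1-C8 rises to a double bond, and C3-C2 rises to a double bond. C8-C3 drops to a single bond, and N10-C4 drops to a single bond.

The one changed group is the aryl group on N10: 3-cyanophenyl in the 3-cyanophenyl member, 4-nitrophenyl in the 4-nitrophenyl member. On both sides it stands directly on N10, an atom whose bond to C4 changes. Its ring carbon is next to N10, and its cyano or nitro group sits out on the ring, meta or para to that carbon. C1 lies at the far end of the chain from it.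

At neither level is a structure relaxed again: reactants and products stand as optimised at B3LYP-D3(BJ)/def2-SVP; reaction energies are ranked with their signs, the more negative being the lower, and not ranked at 1.0 kcal/mol or less apart; the four reaction energies are electronic energies, computed for the gas phase; for both members the reaction energy is taken between the reactant and the product, each at its lowest located minimum, right-hand side less left-hand side.

For the reaction energy at B3LYP/def2-SVP the calculation returns -25.0 kcal/mol for the 3-cyanophenyl member and -27.1 kcal/mol for the 4-nitrophenyl member; the 4-nitrophenyl member's reaction energy is the lower of the two, by 2.1 kcal/mol.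

At B3LYP-D3(BJ)/def2-SVP, -26.1 kcal/mol is computed as the reaction energy of the 3-cyanophenyl member, -28.4 kcal/mol as that of the 4-nitrophenyl member, so that the 4-nitrophenyl member lies 2.3 kcal/mol lower.

The 4-nitrophenyl member's reaction energy less the 3-cyanophenyl member's equals the energy of an exchange on paper, in which the 4-nitrophenyl member's reaction runs forwards and the 3-cyanophenyl member's backwards.

From B3LYP/def2-SVP to B3LYP-D3(BJ)/def2-SVP, -1.1 kcal/mol is the shift of the 3-cyanophenyl member's reaction energy and -1.3 kcal/mol that of the 4-nitrophenyl member's; the difference between the two changes by 0.2 kcal/mol, from -2.1 kcal/mol to -2.3 kcal/mol.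

From 63 reactions of this class 58 pairs were formed and counted: a reaction energy shifts by 1.0 kcal/mol in the median, a difference by 0.4 kcal/mol (sizes only); eight in ten differences change by 1.0 kcal/mol at most; a lower member is named at B3LYP/def2-SVP in 50 pairs; at B3LYP-D3(BJ)/def2-SVP that member stays lower in 49, gives way in none, and the call is too close in 1; this pair was itself counted for the class.

On a further pair from this class, the difference at B3LYP/def2-SVP serves as the estimate at B3LYP-D3(BJ)/def2-SVP, to within 1.0 kcal/mol eight times out of ten; of the 50 ranked pairs the ranking survives in 49; a difference changes by 0.4 kcal/mol in the median, a reaction energy on its own shifts by 1.0 kcal/mol: at least twice as much; whether either level is right in itself, these counts do not say.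

Held against that rule, this pair's difference changes by 0.2 kcal/mol, within the rule's 1.0 kcal/mol; the 4-nitrophenyl member stays the lower member, at B3LYP/def2-SVP and at B3LYP-D3(BJ)/def2-SVP.

How often such an estimate holds was counted on some computed cases of the class; for further cases it may hold less often.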